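`Fc1cccc(/[CH:1]=[CH:8]\[CH2:5][O:6][C:4]#[N:2])c1>>Fc1cccc([C@@H:1]([N:2]=[C:4]=[O:6])[CH:8]=[CH2:5])c1`

`CC(C)O/[CH:1]=[CH:8]\[CH2:5][O:6][C:4]#[N:2]>>CC(C)O[C@@H:1]([CH:8]=[CH2:5])[N:2]=[C:4]=[O:6]`

Read from left to right, both reactions drawn here are of one class: each is a [3,3]-sigmatropic rearrangement of an allylic cyanate or thiocyanate to an isocyanate or isothiocyanate.

One group is swapped between the two structures: the 3-fluorophenyl member has a 3-fluorophenyl ring on C1, and the isopropoxy member has an isopropoxy group there, bonded to C1 through its oxygen. That puts the changed group directly on an atom that gains a bond. The rest of the two molecules is shared. Each is an open chain: C1 is double-bonded to C8, C8 is bonded to the methylene carbon C5, C5 to O6, and O6 to the cyano carbon C4, which carries N2 through a triple bond. In both reactions N2-C1 forms and O6-C5 breaks. The drawn bonds between them change as well: C4-O6 rises to a double bond, C5-C8 rises to a double bond, N2-C4 goes from triple to double, and C8-C1 drops to a single bond. At the transition state the reacting atoms form a ring of six atoms. Each product has C1 as a stereocentre carrying one hydrogen, its member's group, a vinyl group made of C8 and C5, and an isocyanate group made of N2, C4 and O6.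

The two barriers have the same kind of zero: the reactant at its lowest located minimum; one set of geometries, from the gas phase, serves both media; which barrier is the lower is said only for gaps over 1.0 kcal/mol; all barriers here are electronic energies from one level, B3LYP-D3(BJ)/def2-SVP.

The 3-fluorophenyl member comes to a barrier of 14.7 kcal/mol in the gas phase, the isopropoxy member to one of 9.3 kcal/mol, a gap of 5.4 kcal/mol with the isopropoxy member as the lower.

In a conductor-like polarizable continuum model of toluene, the 3-fluorophenyl member has a barrier of 14.3 kcal/mol and the isopropoxy member one of 7.5 kcal/mol; the gap is 6.8 kcal/mol, and the lower barrier is the isopropoxy member's.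

The barriers move by -0.4 kcal/mol for the 3-fluorophenyl member and by -1.8 kcal/mol for the isopropoxy member between the gas phase and the conductor-like model of toluene; the isopropoxy member's barrier less the 3-fluorophenyl member's makes a gap of -5.4 kcal/mol before the change and of -6.8 kcal/mol after, a move of 1.4 kcal/mol.

Over 206 counted pairs, made of 148 reactions of this class, a single barrier moves by a median of 0.6 kcal/mol, the gap of a pair by a median of 0.4 kcal/mol, signs left aside; eight of ten gaps stay within 1.1 kcal/mol; where the gap is called in the gas phase, in 141 pairs, the order holds in the conductor-like model of toluene in 137, turns in none and is too close to call in 4; the count takes in this pair too.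

As for a further pair of this class, the gap in the conductor-like model of toluene is estimated as the gap in the gas phase, plus or minus 1.1 kcal/mol in eight cases of ten; a single barrier moves further, though by less than twice as much: 0.6 kcal/mol in the median against 0.4 kcal/mol; how true the continuum model is lies outside these numbers.

For this pair the gap's move is 1.4 kcal/mol: beyond the 1.1 kcal/mol that covers eight cases of ten; the isopropoxy member has the lower barrier in the gas phase and in the conductor-like model of toluene alike: the order holds.

How often such an estimate holds was counted on some computed cases of the class; for further cases it may hold less often.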